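Question: how far does the barrier of the step `COC(=O)[C:4]#[N+:6][N-:3]C.Fc1cccc([CH:5]=[O:1])c1>>COC(=O)[C:4]1=[N:6][N:3](C)[C@@H:5](c2cccc(F)c2)[O:1]1` differ from level to level on one set of optimised structures?

The ring of atoms in which the bonds change runs through C4, N6, N3, C5 and O1, five reacting atoms at the saddle point. On the left, C4 carries the ester group and is drawn with a triple bond to N6. N6 bears the positive charge and is joined to N3, which carries the methyl group and the negative charge. The second molecule brings an aldehyde group on a benzene ring with fluorine in the meta position, C5 doubly bonded to O1. Two bonds form: C4-O1 closes at one end of the chain and N3-C5 at the other. O1-C5 drops to a single bond, and C4-N6, drawn triple on the left, is drawn double in the product.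

The step drawn here, read from left to right, is a 1,3-dipolar cycloaddition of a nitrile imine to a carbonyl group.

The saddle point and the minima on both sides were optimised at B3LYP-D3(BJ)/def2-SVP. How high does the saddle point stand at that level, and what do other levels give for the same structures? For the energies, unless the sentence names something else, read every energy as electronic energy at B3LYP-D3(BJ)/def2-SVP in the gas phase and every barrier as measured from the separated molecules. The geometry's own level gives a barrier that comes to 2.8 kcal/mol in electronic energy above the separated molecules at B3LYP-D3(BJ)/def2-SVP in the gas phase. For the whole step, it gives a reaction energy of -47.4 kcal/mol in electronic energy between the separate, relaxed molecules of the two sides at B3LYP-D3(BJ)/def2-SVP in the gas phase.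

The series opens with a barrier that comes to 10.4 kcal/mol in electronic energy above the separated molecules at B3LYP/6-31G(d)//B3LYP-D3(BJ)/def2-SVP in the gas phase. Beside it stands a reaction energy of -41.3 kcal/mol in electronic energy between the separate, relaxed molecules of the two sides at B3LYP/6-31G(d)//B3LYP-D3(BJ)/def2-SVP in the gas phase. With B3LYP-D3(BJ)/def2-SVP as the reference, B3LYP/6-31G(d)//B3LYP-D3(BJ)/def2-SVP gives a barrier, counted from the separated molecules, that is 7.6 kcal/mol higher, in electronic energy in the gas phase.

Which barrier comes with the next level? The next single point yields a barrier that comes to 8.5 kcal/mol in electronic energy above the separated molecules at ωB97X-D/6-311+G(d,p)//B3LYP-D3(BJ)/def2-SVP in the gas phase. The step as a whole comes out with a reaction energy of -51.3 kcal/mol in electronic energy between the separate, relaxed molecules of the two sides at ωB97X-D/6-311+G(d,p)//B3LYP-D3(BJ)/def2-SVP in the gas phase. With B3LYP-D3(BJ)/def2-SVP as the reference, ωB97X-D/6-311+G(d,p)//B3LYP-D3(BJ)/def2-SVP gives a barrier, counted from the separated molecules, that is 5.7 kcal/mol higher, in electronic energy in the gas phase.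

And the change of basis set? The remaining single point yields a barrier that comes to 10.3 kcal/mol in electronic energy above the separated molecules at ωB97X-D/def2-TZVP//B3LYP-D3(BJ)/def2-SVP in the gas phase. The two sides of the step are separated by a reaction energy of -49.8 kcal/mol in electronic energy between the separate, relaxed molecules of the two sides at ωB97X-D/def2-TZVP//B3LYP-D3(BJ)/def2-SVP in the gas phase. With B3LYP-D3(BJ)/def2-SVP as the reference, ωB97X-D/def2-TZVP//B3LYP-D3(BJ)/def2-SVP gives a barrier, counted from the separated molecules, that is 7.5 kcal/mol higher, in electronic energy in the gas phase.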